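`C/C=[C:1](O)\[C:5]([OH:4])=[CH:8]/N`

Look for one bond to make, C1-C8, and one bond to break, C5-C1, in this step: `C/C=[C:1](O)\[C:5]([OH:4])=[CH:8]/N>>[H]/[O+:4]=[C-:5]\[CH:8](N)/[C:1](O)=C\C`. A carbon-carbon bond forms, a carbon-carbon bond breaks, a carbon-oxygen single bond becomes a double bond and a carbon-carbon double bond becomes a single bond: this pattern the step shares with the other members of its class, steps that start from one molecule, all from a public data set, all recomputed alike. In the steps of one class the same bonds change and the same ones share an atom; the members have at most 10 non-hydrogen atoms.

What is the reactant? It is an open-chain diene with two double bonds joined through C1 and C5, the two inner carbons. Each of these inner carbons bears a hydroxyl group, and the oxygen on C5 is O4. C8, at one end of the diene, carries an amino group and one hydrogen. The other double bond starts at C1 and ends at a carbon with a methyl group.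

Where does C1 attach in the product? It attaches to C8, through the new bond C1-C8. C8 now bears four groups: C1, C5, the amino group and its hydrogen. C5-C8 drops to a single bond and C5-O4 rises to a double bond. C5 has C8 and O4 as its two neighbours and a formal negative charge, while O4 bears a hydrogen and a formal positive charge. And the shape at the saddle point? Three of the four labelled atoms form a ring there, and the other labelled atom lies outside it.

Both barriers are electronic energies in the gas phase, counted from the minimum at the reactant end of the path, on geometries from B3LYP-D3(BJ)/def2-SVP. At B3LYP/def2-SVP this step's barrier is 68.1 kcal/mol, at B3LYP-D3(BJ)/def2-SVP 68.2 kcal/mol: a move by +0.1 kcal/mol. Among the 73 steps of its class computed alike the median move is -0.4 kcal/mol; between -0.9 kcal/mol and +0.3 kcal/mol lie eight of ten: this step lies inside that span. In the median the class hardly moves, by -0.4 kcal/mol: what matters is the allowance; for a next step computed alike expect the barrier at B3LYP-D3(BJ)/def2-SVP within 0.7 kcal/mol of its barrier at B3LYP/def2-SVP plus the class's median: eight of ten or more of the counted steps lay inside. Left as it stands, this step's 68.1 kcal/mol at B3LYP/def2-SVP lies 0.1 kcal/mol from its barrier at B3LYP-D3(BJ)/def2-SVP; the class's median added gives a sum of 67.7 kcal/mol, 0.5 kcal/mol away: within the allowance; for this one step adding the median widens the miss. The 73 steps counted include this step.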